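Groups first, in the step as drawn, `C[Si](C)(C)C[C:6]1=[CH:2][S:5][C@H:1]1C>>C[Si](C)(C)C/[C:6](=[CH:1]\C)[CH:2]=[S:5]`: C6 carries a trimethylsilylmethyl group, with the silicon one methylene away from the ring, C1 carries a methyl group and one hydrogen, C2 carries one hydrogen, and S5 carries no substituent.

The step drawn here, read from left to right, is a four-electron ring opening of a 2H-thiete.

The reactant `C[C@@H:1]1[S:5][CH:2]=[C:6]1C[Si](C)(C)C` is a four-membered ring holding one sulfur and three carbons. Its double bond joins C2 and C6, S5 is bonded to C1 and C2, and C1 is the one stereocentre. S5-C1 is the one drawn bond that breaks, and the ring opens there. C2-C6 drops to a single bond, S5-C2 rises to a double bond, and C6-C1 rises to a double bond. The product `C/[CH:1]=[C:6](/[CH:2]=[S:5])C[Si](C)(C)C` is an open chain: S5 is now a terminal sulfur on C2, and C1 is an alkene carbon bearing the methyl group. The stereocentre at C1 is gone, and the drawing fixes the geometry of the new C6-C1 double bond.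

Barriers from the reactant at its lowest located minimum, in electronic energy, in the gas phase, on geometries optimised at B3LYP-D3(BJ)/def2-SVP.

At B3LYP/def2-SVP this step's barrier is 23.5 kcal/mol, at B3LYP-D3(BJ)/def2-SVP 22.4 kcal/mol: a move by -1.1 kcal/mol.

The median move among 106 steps of its class computed alike is +0.2 kcal/mol; the middle eight tenths reach from -0.5 kcal/mol to +0.7 kcal/mol: this step lies under the lower end of that span.

Little comes from the class's median move, +0.2 kcal/mol, so look to the allowance; for a next step of this class computed alike, add the class's median to its barrier at B3LYP/def2-SVP and allow 0.7 kcal/mol either way for the barrier at B3LYP-D3(BJ)/def2-SVP: for eight of ten or more of the counted steps the allowance was enough.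

With no median added, this step's two barriers, 23.5 kcal/mol and 22.4 kcal/mol, are 1.1 kcal/mol apart; the sum with the median, 23.7 kcal/mol, is 1.3 kcal/mol off, outside the allowance; for this one step adding the median widens the miss.

The 106 steps counted include this step.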